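`COc1cccc(/[C:9](=[CH:8]/[CH:3]=[N:4]/C)[CH3:6])c1>>COc1cccc([C:9](/[CH:8]=[CH:3]\[NH:4]C)=[CH2:6])c1`

`C/[N:4]=[CH:3]/[CH:8]=[C:9](/c1cccc([N+](=O)[O-])c1)[CH3:6]>>C[NH:4]/[CH:3]=[CH:8]\[C:9](c1cccc([N+](=O)[O-])c1)=[CH2:6]`

As drawn, from left to right, either reaction is a [1,5] sigmatropic shift of hydrogen from a methyl group, cis to the imine carbon and facing the lone pair of nitrogen, to the nitrogen of a 1-azadiene, giving a dienamine.

The single change between the two structures is the substituent on the aryl ring attached at C9: the 3-methoxyphenyl member has a methoxy group meta to C9 on that ring, and the 3-nitrophenyl member has a nitro group in the same place. Everything else is drawn alike. Each reactant is an open chain of N4, C3, C8 and C9, with double bonds at C3-N4 and C9-C8. N4 carries a methyl group, C3 and C8 carry one hydrogen each, and C9 carries the aryl ring and the methyl carbon C6, one of whose hydrogens is H6. In both members H6 passes from carbon to nitrogen: H6-C6 breaks and H6-N4 forms. C6-C9 rises to a double bond, and so does C8-C3, while C9-C8 drops to a single bond, and so does C3-N4. The changed group stands further off from these reacting atoms: the ring is bonded directly to C9, and the methoxy or nitro group is attached to a ring carbon that is in none of these bonds. Each product is a dienamine: N4 is an amine nitrogen bearing the former H6 and its methyl group, and C6 is a terminal methylene carbon on C9, which still bears the aryl ring.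

At 1.0 kcal/mol or less a gap counts as too close to call; one set of geometries, from B3LYP-D3(BJ)/def2-SVP, serves both levels; a barrier means, for both members, the height above the reactant at its lowest located minimum; the kind of energy and the medium stay the same throughout: electronic energy, in the gas phase.

The barriers at B3LYP/def2-SVP are 26.5 kcal/mol for the 3-methoxyphenyl member and 24.8 kcal/mol for the 3-nitrophenyl member; the 3-nitrophenyl member's is the lower by 1.7 kcal/mol.

At B3LYP-D3(BJ)/def2-SVP one finds a barrier of 25.8 kcal/mol for the 3-methoxyphenyl member and of 24.2 kcal/mol for the 3-nitrophenyl member, a gap of 1.6 kcal/mol with the 3-nitrophenyl member as the lower.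

The change from B3LYP/def2-SVP to B3LYP-D3(BJ)/def2-SVP moves the 3-methoxyphenyl member's barrier by -0.7 kcal/mol and the 3-nitrophenyl member's by -0.6 kcal/mol; the gap between the two, counted as the 3-nitrophenyl member's barrier less the 3-methoxyphenyl member's, changes from -1.7 kcal/mol to -1.6 kcal/mol, by 0.1 kcal/mol.

Among 163 counted pairs that 135 reactions of the class form, 0.6 kcal/mol is the median size of a barrier's move and 0.2 kcal/mol that of a gap's; eight of ten gaps move by 0.5 kcal/mol or less; the order that is called at B3LYP/def2-SVP, in 98 pairs, stands at B3LYP-D3(BJ)/def2-SVP in 89, is turned round in none and is too close to call in 9; the class's count takes in this pair too.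

As for a further pair of this class, the gap at B3LYP/def2-SVP stands for the gap at B3LYP-D3(BJ)/def2-SVP, give or take 0.5 kcal/mol in eight cases of ten; against a gap's 0.2 kcal/mol, a barrier's own median move is 0.6 kcal/mol: twice as much or more; what is counted is what the change of level does to a pair's gap, not the error of either level.

Worked on this pair: a move of 0.1 kcal/mol, within the allowance of 0.5 kcal/mol; the order of the two holds, with the 3-nitrophenyl member the lower at B3LYP/def2-SVP as at B3LYP-D3(BJ)/def2-SVP.

How often such an estimate holds was counted on some computed cases of the class; for further cases it may hold less often.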